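Question: for the rearrangement `C[O:9][CH2:3][C@@:4](C)(N)[CH2:6]N>>C[O:9][C@@:4](C)(N)[CH2:3][CH2:6]N`, how high is the barrier, how long are C4-O9 and C4-C6 at the saddle point, and where on the path does that saddle point lie?

The forecaster could see the two drawn structures, the list of bonds that change, the method and the medium. It could see no energy, no distance and no bond order from the calculation. The structures themselves say this much. In `C[O:9][CH2:3][C@@:4](C)(N)[CH2:6]N` the methoxy oxygen O9 sits on the methylene carbon C3, and C3 is bonded to C4, which also carries a methyl group, an amino group and the aminomethyl carbon C6. In `C[O:9][C@@:4](C)(N)[CH2:3][CH2:6]N` the two groups have changed places. C3-O9 breaks and C4-O9 forms, while C4-C6 breaks and C3-C6 forms. The reacting atoms C3, C4, C6 and O9 make up a ring of four atoms at the transition state, and nothing is added to or taken from the molecule.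

The forecaster reasoned that an exchange of this kind in a neutral closed-shell molecule should be costly, since two sigma bonds would have to be weakened at once. It thought that the oxygen would migrate more easily than the carbon, because a lone pair could bridge the two carbons. It also argued that the amino group on C4 could support that carbon as the bond to C6 weakens, which should take something off the cost. The forecaster judged reactant and product to be close in stability, so it expected a transition state in the middle of the path. The forecaster pictured both migrating atoms as bridging, and it expected the oxygen to bridge more tightly than the carbon. The forming bond from C4 to O9 should therefore be the shorter of the two asked about, and the breaking bond from C4 to C6 should be the longer.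

Now the geometry. In the starting minimum the optimised structure has a C4-C6 distance of 1.54 Å at the reactant end of the path and a C3-O9 distance of 1.41 Å. The departing carbon comes next: the saddle point shows a C4-C6 distance of 2.29 Å at the transition state. For this bond, the forecast of 2.10 Å for C4-C6 was 0.19 Å too short. The arriving oxygen stands at a C4-O9 distance of 2.43 Å, against a C4-O9 distance of 1.45 Å at the product end of the path. The blind forecast of 1.98 Å for C4-O9 at the transition state was 0.45 Å too short. The guess that C4-O9 would be shorter than C4-C6 did not hold. The other two contacts of the four-membered ring are a C3-C6 distance of 2.06 Å and a C3-O9 distance of 1.99 Å. The vibration that carries the molecule over the top has a single imaginary frequency of 735i cm-1.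

How far has each bond come? A word on the measures: the charges are IAO charges and the bond orders are of Wiberg's kind, in the IAO basis, at B3LYP-D3(BJ)/def2-SVP. On the breaking side, C4-C6 has covered 77% of the way to its product bond order at the transition state, and C3-O9 has covered 69% of the way to its product bond order. On the forming side, C3-C6 has covered 42% of the way to its product bond order, whereas C4-O9 has covered 8% of the way to its product bond order. The oxygen carries a charge of -0.38 e on O9 at the reactant end of the path and a charge of -0.66 e on O9 at the transition state. Over the whole set, the four forming and breaking bonds have made 49% of their change in bond order on average. Regarding the place of the saddle point on the path, the blind forecast that the transition state would be central holds: this is a central transition state.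

Last, the energies, and their convention: unless something else is named, an energy here is an electronic energy at M06-2X/def2-TZVP on geometries from B3LYP-D3(BJ)/def2-SVP in the gas phase, and a barrier is counted from the minimum at the reactant end of the path. Between the two minima the calculation finds a -3.4 kcal/mol reaction energy in electronic energy between the minima at the two ends of the path at M06-2X/def2-TZVP//B3LYP-D3(BJ)/def2-SVP in the gas phase. With another functional on the same geometries the climb is a barrier of 88.6 kcal/mol in electronic energy above the minimum at the reactant end of the path at ωB97M-V/def2-TZVP//B3LYP-D3(BJ)/def2-SVP in the gas phase. The value asked for is a barrier of 90.1 kcal/mol in electronic energy above the minimum at the reactant end of the path at M06-2X/def2-TZVP//B3LYP-D3(BJ)/def2-SVP in the gas phase. Set against this number, the blind forecast of 55.0 kcal/mol for the barrier in electronic energy above the minimum at the reactant end of the path at M06-2X/def2-TZVP//B3LYP-D3(BJ)/def2-SVP in the gas phase was 35.1 kcal/mol too low.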